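Student: Which bonds change in `C[C:6](C)(C)[N+:5](N[O-:2])=[O:8]>>C[C:6](C)(C)[O:2]N[N:5]=[O:8]`, and how high is the barrier of that step?

Tutor: Let us take the drawing slowly, beginning with the groups at the reacting atoms. C6 is a quaternary carbon: it carries three methyl groups, which make up a tert-butyl group with it, and its fourth bond goes to N5. The class of this step gathers steps that start from one molecule, drawn from a public data set and recomputed at one level, in each of which, as here, a carbon-oxygen bond forms and a carbon-nitrogen bond breaks. The class takes in which changing bonds share an atom and leaves out all else in a structure; in size the members go up to 10 non-hydrogen atoms.

Now read the rest of the reactant, starting from N5. This nitrogen bears a formal positive charge. Besides C6 it holds a double bond to O8 and a single bond to a second nitrogen, which has no label and carries one hydrogen. That second nitrogen is joined by a single bond to O2, a terminal oxygen with a formal negative charge. The molecule as a whole is neutral. Walk the chain from the tert-butyl carbon: C6, N5, the unlabelled nitrogen, O2. C6 and O2 stand at the two ends of this chain of four atoms, and in the reactant they share no bond. In the step, the new bond C6-O2 forms between those two ends, and C6-N5 breaks. In the product O2 holds C6 and the unlabelled nitrogen, N5 holds that nitrogen and O8, and both atoms are formally neutral.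

The two barriers are taken from the minimum at the reactant end of the path; one level serves throughout, B3LYP-D3(BJ)/def2-SVP, for geometries and harmonic frequencies too; free energies are for an ideal gas at 1 atm, 298.15 K; in this class one molecule passes through the saddle point. A free energy of activation holds more than the electronic barrier: the changes in zero-point energy and thermal enthalpy, and the entropy change times minus the temperature. The electronic barrier of this step, 45.7 kcal/mol, becomes 42.0 kcal/mol in free energy: the correction amounts to -3.7 kcal/mol. By itself the entropy term is -1.1 kcal/mol: on one molecule's way to the saddle point, translation and nearly all rotation stay as they were. Among 137 steps of this class the correction runs from -3.4 kcal/mol to -0.6 kcal/mol in four cases of five, with -2.3 kcal/mol as its median; the step told here lies under that range. With 2.3 kcal/mol taken off, the electronic barrier met the barrier in free energy within 1.7 kcal/mol in at least four of five counted steps; the same serves for a further step of the class. What the median correction gives here, 43.4 kcal/mol, misses the computed 42.0 kcal/mol by 1.4 kcal/mol: inside the margin; the margin is the longer of that range's two sides from the median, so a step beyond the end nearer the median can still lie inside it.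

How often such an estimate holds was counted on some computed cases of the class; for further cases it may hold less often.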